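Looking at the two drawings, the forecaster thought of a nitrile oxide adding across the double bond of an enal to close an isoxazoline. Let us put the structures on the board before we follow that thought. The whole change is `Fc1ccccc1[C:8]#[N+:3][O-:2].C/[CH:7]=[CH:4]/C=O>>C[C@H:7]1[C:8](c2ccccc2F)=[N:3][O:2][C@@H:4]1C=O`. For the names we use from here on, partner A is `[O-:2][N+:3]#[C:8]c1ccccc1F`, which bears O2, N3 and C8, and partner B is `C/[CH:7]=[CH:4]/C=O`, which bears C4 and C7. Reading the drawings, C8-C7 forms and O2-C4 forms, so a ring of five atoms closes from three atoms of one molecule and two of the other. C7 carries the methyl group, C4 carries the aldehyde group, and C8 carries the fluorophenyl ring.

Now the reasoning. The forecaster reasoned that the aldehyde group pulls electron density out of the alkene and makes C7 the electrophilic end. It reasoned that the dipole carbon would engage that end while the oxygen closes onto the carbon next to the aldehyde. From this the forecaster expected the new carbon-carbon contact to be the tighter of the two at the saddle point, and it expected the carbon-oxygen contact to be noticeably longer. On the look of the saddle point, the forecaster pictured both molecules as still close to their starting shapes, so that the transition state would be early. For the height of the barrier, the forecaster argued that the aldehyde group should ease the reaction relative to a plain alkene. It also reasoned that bringing two free molecules into one would carry an entropic price in free energy, and its guessed barrier should be read with that price included.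

So much for what can be thought out from the drawings; we turn to the optimised saddle point, which has the aldehyde carbonyl group s-cis to the reacting double bond and has a single imaginary frequency of 388i cm-1. We start with the carbon-carbon contact, where the calculation finds C8-C7 measuring 2.12 Å at the transition state. On that distance, the forecast of 2.20 Å for C8-C7 is 0.08 Å longer than the calculated value and counts as a hit. For scale we note C8-C7 measuring 1.52 Å at the product end of the path. Next to it on the board goes the carbon-oxygen contact, and the same structure has O2-C4 measuring 2.37 Å at the transition state. The forecast of 2.50 Å for O2-C4 is 0.13 Å longer than the calculated value and counts as a hit. This bond ends as O2-C4 measuring 1.44 Å at the product end of the path.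

How does the imaginary mode divide between these two contacts? In the computed mode, of the stretching of the two forming bonds in the imaginary mode, C8-C7 makes up 70%. As for the course of the path, the path runs in one stage, and along the path O2-C4 lags behind C8-C7.

Lengths are one way of asking how far the bonding has come; bond orders are another. A word on definitions: the charges are IAO charges and the bond orders are of Wiberg's kind, in the IAO basis, at B3LYP-D3(BJ)/def2-SVP. With those in hand, C8-C7 stands at 35% of its change in bond order at the transition state, and O2-C4 stands at 21% of its change in bond order. Over the pair, the two forming bonds have made 28% of their change in bond order on average. Where the saddle point sits along the path: the blind forecast that the transition state would be early holds: this is an early transition state.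

That leaves the energy, and we need a convention before we write any of it down: energies are given in free energy (low modes after Grimme, 1 M) at ωB97M-V/def2-TZVP//B3LYP-D3(BJ)/def2-SVP in the gas phase, unless something else is named, and a barrier is counted from the separated molecules. It is worth asking what each molecule pays to reach its shape at the saddle point. In the decomposition, the 18.8 kcal/mol of electronic energy to distort partner A, the 7.0 kcal/mol of electronic energy to distort partner B and the electronic interaction energy of -17.5 kcal/mol between them add up to the barrier of 8.3 kcal/mol in electronic energy above the separated molecules at B3LYP-D3(BJ)/def2-SVP in the gas phase. Between the two costs, the electronic distortion energy of partner A at B3LYP-D3(BJ)/def2-SVP in the gas phase, 18.8 kcal/mol, is larger than that of partner B, 7.0 kcal/mol.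

We close with the free energy itself. The product side lies at a reaction energy in free energy (low modes after Grimme, 1 M) between the separate, relaxed molecules of the two sides at ωB97M-V/def2-TZVP//B3LYP-D3(BJ)/def2-SVP in the gas phase that comes to -28.8 kcal/mol. The climb that the two molecules face is a barrier in free energy (low modes after Grimme, 1 M) above the separated molecules at ωB97M-V/def2-TZVP//B3LYP-D3(BJ)/def2-SVP in the gas phase that comes to 25.8 kcal/mol. For the height, then, the blind forecast of 24.0 kcal/mol for the barrier in free energy (low modes after Grimme, 1 M) above the separated molecules at ωB97M-V/def2-TZVP//B3LYP-D3(BJ)/def2-SVP in the gas phase lies 1.8 kcal/mol under the calculated value and counts as a hit.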